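Start with the groups on the drawing, and look for them on and beside the reacting atoms: `C[Si](C)(C)O[C:3]1=[C:9](Cl)[CH2:6][O:8][C:7](=O)[CH2:4]1>>C[Si](C)(C)O[C:3]([C:9](Cl)=[CH2:6])=[CH2:4].O=[C:7]=[O:8]`. As drawn, from left to right, this step is a retro-hetero-Diels-Alder loss of carbon dioxide from a 3,6-dihydro-2-pyranone to a diene. What sits on the six-membered ring of the reactant? C3 carries a trimethylsilyloxy group through its oxygen, C9 carries a chlorine, and a double bond joins these two carbons. You will also find two methylene carbons: C6 is bonded to C9 and to the ring oxygen O8, and C4 is bonded to C3 and to the carbonyl carbon C7. C7 stands between C4 and O8 and holds the exocyclic carbonyl oxygen. Which bonds break? Two of them: C4-C7 and C6-O8. What happens to the others? C3-C9 drops to a single bond, while C4-C3, C9-C6 and O8-C7 each rise to a double bond. You end up with two molecules: carbon dioxide, built from C7, O8 and the carbonyl oxygen, and a diene with C4 and C6 as its methylene ends. The geometries are those optimised in the gas phase, and a solvent model enters by single-point energies on them; each barrier stands above the reactant at its lowest located minimum; barriers are told in electronic energy, at B3LYP-D3(BJ)/def2-SVP. For this step a barrier of 32.5 kcal/mol in the gas phase stands beside one of 27.6 kcal/mol in a conductor-like polarizable continuum model of acetonitrile, and the shift is -4.9 kcal/mol. Looking at all 493 counted steps of this class, eight of ten shifts lie from -4.2 kcal/mol to -0.8 kcal/mol, around a median of -2.4 kcal/mol; this step, itself counted, lies below that span. When a further step of the class is taken up, the barrier in the gas phase less 2.4 kcal/mol serves as the estimate of the one in the conductor-like model of acetonitrile; the margin that goes with the estimate is 1.8 kcal/mol, the span's greatest distance from the median; the margin tells how well the one medium's barrier can stand in for the other's, nothing on the continuum model's accuracy; more than half of the median shift is margin here (1.8 kcal/mol of 2.4 kcal/mol): the direction carries to a further step, the size much less so. This step's barrier by the rule is 32.5 kcal/mol less 2.4 kcal/mol, which is 30.1 kcal/mol, and the calculation in the conductor-like model of acetonitrile has 27.6 kcal/mol; the two lie 2.5 kcal/mol apart, outside the margin; without the 2.4 kcal/mol of the rule the gap is 4.9 kcal/mol.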